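Faced with `CC(=O)C[N:1]1CCCC1.N#C[CH2:5][Br:8]>>CC(=O)C[N+:1]1([CH2:5]C#N)CCCC1.[Br-:8]`, the forecaster thought of N1 reaching C5 from the side away from Br8 and pushing bromide out. The step drawn here, read from left to right, is a Menshutkin reaction (an amine with an alkyl halide). Partner A is `CC(=O)C[N:1]1CCCC1`, which bears N1, and partner B is `N#C[CH2:5][Br:8]`, which bears C5 and Br8.

The drawing settles a few things at once. N1 sits in a five-membered ring and has three carbon neighbours: two in the ring and one in the side chain, a methylene group joined to a ketone carbonyl. C5 carries the cyano group, two hydrogens and Br8. In the product N1 has four carbon neighbours and a formal plus charge, and the bromine leaves as bromide with a formal minus charge. At C5, N1-C5 forms and C5-Br8 breaks.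

The forecaster judged the ring around N1 compact and its lone pair reasonably available. It reasoned that the carbonyl group in the side chain would draw a little electron density away from N1. The forecaster thought the cyano group on C5 would help the transition state, and it judged bromide a good leaving group. It concluded that partner B should be among the most reactive substrates for such a displacement. The forecaster expected the polar medium to ease a step that builds charge from neutral partners. It reasoned that the climb from the complex should be lower than for a plain primary bromide with the same amine. The new N1-C5 contact should still be longer than a finished bond, and the forecaster expected C5-Br8 to be stretched from its starting length. The forecaster reasoned that a favourable step from neutral partners to ions should keep bond making and bond breaking balanced, with a transition state central on the path.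

The calculation takes over from here, with the orbitals of the two partners. The gap from the HOMO of partner A to the LUMO of partner B at B3LYP-D3(BJ)/ma-def2-SVP (with p functions on hydrogen), 4.4 eV, is smaller than the gap from the HOMO of partner B to the LUMO of partner A at B3LYP-D3(BJ)/ma-def2-SVP (with p functions on hydrogen), 7.4 eV. The path has a single stage.

Energies are given in free energy (harmonic, 1 M) at ωB97M-V/def2-TZVP//B3LYP-D3(BJ)/ma-def2-SVP (with p functions on hydrogen) in a conductor-like polarizable continuum model of acetonitrile, unless something else is named, and a barrier is counted from the complex of the two partners; the geometries were optimised in that medium too. The climb comes out as an 18.9 kcal/mol barrier in free energy (harmonic, 1 M) above the complex of the two partners at ωB97M-V/def2-TZVP//B3LYP-D3(BJ)/ma-def2-SVP (with p functions on hydrogen) in a conductor-like polarizable continuum model of acetonitrile. The blind forecast of 17.0 kcal/mol for the barrier in free energy (harmonic, 1 M) above the complex of the two partners at ωB97M-V/def2-TZVP//B3LYP-D3(BJ)/ma-def2-SVP (with p functions on hydrogen) in a conductor-like polarizable continuum model of acetonitrile was 1.9 kcal/mol too low, which counts as a hit. Over the whole path the calculation has a reaction energy in free energy (harmonic, 1 M) between the minima at the two ends of the path at ωB97M-V/def2-TZVP//B3LYP-D3(BJ)/ma-def2-SVP (with p functions on hydrogen) in a conductor-like polarizable continuum model of acetonitrile that comes to -15.6 kcal/mol.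

Now the geometry. Partner B comes in with a C5-Br8 distance of 1.99 Å at the reactant end of the path. The optimised saddle point has a C5-Br8 distance of 2.43 Å at the transition state. The forecast of 2.42 Å for C5-Br8 was 0.01 Å too short, which counts as a hit. On the other side of C5, the incoming nitrogen stands at an N1-C5 distance of 2.24 Å. The forecast of 2.10 Å for N1-C5 was 0.14 Å too short, which counts as a hit. Once the step is over, the new bond has an N1-C5 distance of 1.51 Å at the product end of the path. The three reacting atoms make an angle N1-C5-Br8 of 173° at the transition state.

Next come the electrons. By bond order is meant the Wiberg bond order in the IAO basis, by charge the IAO charge, at B3LYP-D3(BJ)/ma-def2-SVP (with p functions on hydrogen). The leaving atom carries -0.07 e on Br8 at the reactant end of the path and -0.51 e on Br8 at the transition state. The attacking atom carries -0.25 e on N1 at the reactant end of the path and -0.13 e on N1 at the transition state. The carbon between them carries -0.29 e on C5 at the reactant end of the path and -0.18 e on C5 at the transition state. Counted by molecule, partner A has given up 0.37 e of charge at the transition state, and partner B has taken up 0.37 e of charge at the transition state.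

The two bonds themselves remain. The saddle point has N1-C5 with a bond order of 0.31 at the transition state and C5-Br8 with a bond order of 0.49. Along the path, N1-C5 stands at 32% of its change in bond order, and C5-Br8 stands at 49% of its change in bond order. The two forming and breaking bonds have made 41% of their change in bond order on average. The blind forecast that the transition state would be central holds: the saddle point is central.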